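The forecaster had the structures and the list of bonds that change. It had no number from any calculation. I start from what it saw: `c1c(Br)ccc2n(CC[NH2+:5][C@:9]([O-:10])(OC(C)(C)C)Oc3ccccc3)cc(c21)C1=C(C(=O)NC1=O)c1c2c(oc1)cccc2.c1ccc[c:2](=[O:4])[nH:8]1>>C1(c2c3c(ccc(c3)Br)n(CC[NH:5][C@:9](Oc3ccccc3)([OH:10])OC(C)(C)C)c2)=C(C(=O)NC1=O)c1c2ccccc2oc1.c1[c:2]([OH:4])[n:8]ccc1`.

The step is a proton relay through 2-pyridone that turns a zwitterionic tetrahedral adduct into the neutral one.

I read the left side. The substrate has C9 at its centre, and C9 carries four groups: a tert-butoxy group, a phenoxy group, N5 and O10. O10 bears a formal negative charge. N5 bears a formal positive charge and holds H5. N5 and O10 are both bonded to C9, so their formal charges sit two bonds apart. A two-carbon chain links N5 to the ring nitrogen of a bromoindole, and that large group stays as drawn. The pyridone is a six-membered ring. N8 holds H8, and C2 bears O4.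

Now the right side. O10 holds the former H8, and N5 is neutral. N8 has lost its hydrogen, and O4 holds the former H5. Two bonds form: O10-H8 and H5-O4. Two break: N5-H5 and N8-H8.

That is all the drawing gives me. The rest of this first part is the forecaster's reasoning. The forecaster reasoned that the separated charges would make the substrate very high in energy in the gas phase. It reasoned that neutralising them should release a great deal of energy. The cost of the tautomer on the right should offset only a small part of that drive. The forecaster expected the barrier to reflect that drive and put a figure on it.

Then it turned to the bonds to hydrogen. The forecaster judged that the alkoxide would be the strongest driver. It expected H8 to move first and O4 then to pull on H5. The forecaster reasoned that N8-H8 should be clearly stretched at the saddle point. It expected N5-H5 to stretch less because the neutral carbonyl oxygen would be a weak base until H8 had left.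

Now I turn to the calculation.

The origin of energies and coordinates is a neural network potential named OrbMol v2.

The scale is gas-phase electronic energy, from the minimum at the start of the path; at the reactant end the molecules form a single complex.

How high is the climb? This step has a 6.2 kcal/mol barrier. The start is one located arrangement of the partners, in one conformer, which need not be the lowest.

The blind guess of 3.0 kcal/mol for the barrier ended up 3.2 kcal/mol too low.

What of the balance between the two sides? I write down a -2.3 kcal/mol reaction energy, from the first minimum to the last, where the products remain together as one complex. At this level, and between these two complexes, the step releases less energy than the forecaster expected.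

Next I take the forming bonds.

H5-O4 in the transition structure, 1.39 Å, is longer than O10-H8, 1.16 Å.

In the products I find O10-H8 of length 1.00 Å at the product end and H5-O4 at 1.00 Å at the path's product end.

I want bond orders as well. Wiberg bond orders are those of GFN2-xTB.

The saddle point carries an O10-H8 bond order of 0.50 at the saddle and an H5-O4 bond order of 0.26. For the two carbon-oxygen bonds I note a C9-O10 bond order of 1.13 and an O4-C2 bond order of 1.34.

Now the breaking bonds, one at a time. I begin with the bond at N5. In the reactants I find N5-H5 measuring 1.04 Å at the reactant end. The saddle point shows an N5-H5 bond order of 0.62 at the transition state and N5-H5 at 1.15 Å at the saddle point.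

The guess of 1.12 Å for N5-H5 proved 0.03 Å too short.

The bond at N8 remains. In the reactants I find N8-H8 measuring 1.04 Å at the start of the path. The saddle point shows an N8-H8 bond order of 0.37 in the transition structure and N8-H8 at 1.35 Å at the transition state.

The guess of 1.25 Å for N8-H8 was 0.10 Å too short. The potential approximates ωB97M-V/def2-TZVPD. To match DFT on steps of this kind, the energy of the saddle point was lowered by three tenths of a kcal/mol. Zero-point energy is missing from the electronic energies, and a hydrogen moves in this step.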